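We want the bonds that have to be made and broken, so we put the whole step on the board: `c1(oc(c(C(/[CH:2]=[CH:7]/c2c(O)cccc2)=O)c1)C)C.[CH:9]1C[CH:5]=[CH:4][CH:8]=1.c1(Nc2c(Nc3ccccc3)c(=O)c2=O)ccccc1>>C1[C@@H:5]2[C@@H:7]([C@@H:2](C(=O)c3cc(oc3C)C)[C@H:9]1[CH:8]=[CH:4]2)c1ccccc1O.c1ccccc1Nc1c(=O)c(c1Nc1ccccc1)=O`. C7-C5 has to form, and C2-C9 has to form. No bond breaks outright as drawn. Instead, C2-C7 falls to a single bond, C5-C4 becomes a single bond, C8-C9 turns into a single bond, and C4-C8 becomes a double bond. The reaction is a Diels-Alder reaction of an unsaturated carbonyl compound with a squaramide beside it.

Now we look at what sits on those atoms. In the substrate, C2 carries the ketone carbonyl, and the far side of that carbonyl holds a furan ring with two methyl groups. C7 carries a phenyl ring with a hydroxyl group on the carbon next to the point of attachment. In the cyclopentadiene, C5 and C9 are the two ring carbons bonded to the methylene carbon. The diphenylsquaramide is drawn on both sides of the arrow, with the same structure each time.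

That gives us a few open questions. How long are the two new bonds at the transition state? Are the two equally formed there, or is one ahead of the other? And what happens to the bonds between them, in the alkene and around the five-membered ring? Both geometries and energies stem from a neural network potential, OrbMol v2. The potential approximates ωB97M-V with def2-TZVPD. A small network trained on similar steps at the potential's target DFT level corrected both geometries and energies.

We begin with distances. The saddle point shows C7-C5 measuring 2.04 Å and C2-C9 at 2.42 Å. For comparison, the product has C7-C5 measuring 1.57 Å at the path's product end and C2-C9 measuring 1.58 Å at the product end of the path. Putting the two saddle-point distances side by side, C2-C9 in the transition state, 2.42 Å, is longer than C7-C5, 2.04 Å.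

How much bonding is there between those atoms? Here the bond orders are of Wiberg's kind, computed with GFN2-xTB. The saddle point has a C7-C5 bond order of 0.40 at the transition state and a C2-C9 bond order of 0.21.

Next we turn to the alkene of the substrate. The calculation shows a C2-C7 bond order of 1.38.

And around the ring of the cyclopentadiene? The computed structure has a C5-C4 bond order of 1.41, a C4-C8 bond order of 1.39 and a C8-C9 bond order of 1.52.

Now we can ask how high the climb is. For everything that comes next, barriers are counted from the path's first minimum, as gas-phase electronic energy; at the reactant end the molecules form one complex. For this step the computation shows a barrier that comes to 17.8 kcal/mol. The barrier starts from a single conformer and arrangement of the partners, and a lower one may exist.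

Where does the step finish in energy? On the product side we have a -19.2 kcal/mol reaction energy, between the two end minima, the products staying together as one complex. The drawing leaves out a hydrogen bond from a hydrogen on nitrogen of the diphenylsquaramide to a carbonyl oxygen (two bonds from C2), present at all three points. A hydrogen bond that is not drawn joins another hydrogen on nitrogen of the diphenylsquaramide to a carbonyl oxygen (two bonds from C2) at all three points. The carbonyl group on the alkene lies under the diene (endo), and the other approach is not told here.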